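`[N-:4]=[N+:2]=[O:5].CC(=O)[C:1](C)=[CH2:6]>>CC(=O)[C@@:1]1(C)[O:5][N:2]=[N:4][CH2:6]1`

`[N-:4]=[N+:2]=[O:5].CN(C)C(=O)[C:1](C)=[CH2:6]>>CN(C)C(=O)[C@:1]1(C)[O:5][N:2]=[N:4][CH2:6]1`

The two reactions shown share their class: either one, taken from left to right as drawn, is a 1,3-dipolar cycloaddition of nitrous oxide to an alkene.

In both the acetyl member and the dimethylcarbamoyl member, the left-hand side holds nitrous oxide, with N4 as its terminal nitrogen, N2 as its central nitrogen and O5 as its oxygen, and an alkene whose double bond joins the methylene carbon C6 to C1, which also carries a methyl group. In both, the right-hand side is a single molecule with a ring of five atoms: C1, O5, N2, N4 and C6. Two bonds form, O5-C1 and N4-C6. No atom is parted from a neighbour it has on the left-hand side. The double bond C1-C6 drops to a single bond, and the double bond O5-N2 drops to a single bond. The formal charges drawn on N4 and N2 on the left-hand side are absent on the right-hand side. The one changed group is the group on C1, whose carbonyl carbon bears a methyl group in the acetyl member and a dimethylamino group in the dimethylcarbamoyl member. On the left-hand side this group stands directly on the alkene carbon C1; on the right-hand side it stands directly on the ring carbon C1, which bears O5. On each side, then, it stands on an atom whose bonds change.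

The structures of reactants and products were optimised once, at B3LYP-D3(BJ)/def2-SVP, and their harmonic frequencies come from that level too; a reaction energy is, for both members, the difference between the separate, relaxed molecules of the two sides, left-hand side subtracted from right-hand side; neither the level nor the medium changes: each number is a reaction energy at B3LYP-D3(BJ)/def2-SVP in the gas phase; two reaction energies within 1.0 kcal/mol of each other are too close to call; otherwise the more negative one is named as the lower; free energy is meant at 298.15 K, with each molecule as an ideal gas at 1 atm; a product that is one molecule has less free motion than the two reactants had, and only the free energy counts that loss of entropy. In electronic energy the acetyl member shows a reaction energy of -6.3 kcal/mol, the dimethylcarbamoyl member one of -9.3 kcal/mol; the two differ by 3.0 kcal/mol, with the dimethylcarbamoyl member the lower. In free energy the reaction energy of the acetyl member is 7.4 kcal/mol and that of the dimethylcarbamoyl member 5.1 kcal/mol; the dimethylcarbamoyl member's reaction energy is the lower of the two, by 2.3 kcal/mol. Run the dimethylcarbamoyl member's reaction forwards and the acetyl member's backwards, on paper: the energy of that exchange is the dimethylcarbamoyl member's reaction energy less the acetyl member's. The shifts from electronic energy to free energy are +13.7 kcal/mol (the acetyl member) and +14.4 kcal/mol (the dimethylcarbamoyl member); the difference between the two changes by 0.7 kcal/mol, from -3.0 kcal/mol to -2.3 kcal/mol. Within the class (242 counted pairs from 211 reactions), by size, reaction energies shift by 14.5 kcal/mol in the median and differences change by 0.4 kcal/mol; eight in ten differences change by no more than 0.9 kcal/mol; a lower member is named in electronic energy in 177 pairs; in free energy that member stays lower in 162, gives way in none, and the call is too close in 15; this pair was itself counted for the class. On a further pair from this class, the difference in free energy can be put equal to the one in electronic energy, a rule that is off by 0.9 kcal/mol or less eight times out of ten; the lower member stays the lower in 162 of 177 pairs that can be ranked; one reaction energy alone shifts by 14.5 kcal/mol in the median, at least double the 0.4 kcal/mol of a difference; whether the harmonic treatment is right in itself, these counts do not say. This pair: a change of 0.7 kcal/mol in the difference, within the 0.9 kcal/mol that covers eight pairs in ten; and the dimethylcarbamoyl member keeps the lower reaction energy from electronic energy to free energy.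

How often such an estimate holds was counted on some computed cases of the class; for further cases it may hold less often.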